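Which groups sit on the reacting atoms of `O=[c:1]1[o:4][n:9][c:3](-[c:8]2ccc(Cl)s2)[o:7]1>>O=[C:1]=[O:4].Clc1cc[c:8]([N:9]=[C:3]=[O:7])s1`?

The step drawn here, read from left to right, is a loss of carbon dioxide from a dioxazolone to an isocyanate (the Lossen type).

The reactant `O=[c:1]1[o:4][n:9][c:3](-[c:8]2ccc(Cl)s2)[o:7]1` is a five-membered ring of C1, O4, N9, C3 and O7. C1 carries a carbonyl oxygen outside the ring and is bonded to both ring oxygens, O4 and O7. C3 carries the only substituent on this ring, a thiophene joined through its carbon C8; the other two neighbours of C3 are N9 and O7. N9 bears no group of its own, and its two neighbours are O4 and C3. In the thiophene, C8 stands next to sulfur, and a chlorine sits on the other carbon next to sulfur.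

Which bonds break? Three of them do: N9-O4, C1-O7 and C8-C3. The bonds N9-O4 and C1-O7 both belong to the five-membered ring, so breaking them opens that ring on both sides of C1. The bond C8-C3 is the one that held the thiophene on the ring carbon.

Which bond forms? One does: C8-N9 forms, and the thiophene carbon C8 now bears nitrogen in place of C3. The chlorine and the remaining thiophene atoms keep the bonds they have as drawn.

What is new in the two products? C3-O7 rises to a double bond, and C3 now has N9 and O7 as its only neighbours in the isocyanate `O=C=Nc1ccc(Cl)s1`. O4-C1 also rises to a double bond, and C1 with its two oxygens is carbon dioxide, `O=C=O`.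

Counted from the reactant at its lowest located minimum: electronic energies, gas phase, geometries from B3LYP-D3(BJ)/def2-SVP throughout.

-4.8 kcal/mol: by so much this step's barrier moves from M06-2X/def2-TZVP, 48.8 kcal/mol, to ωB97M-V/def2-TZVP, 44.0 kcal/mol.

Among the 132 steps of its class computed alike the median move is -4.2 kcal/mol; between -4.8 kcal/mol and -3.6 kcal/mol lie eight of ten: this step lies at the lower edge of that span.

What to allow for on a next step of this class computed alike: 0.6 kcal/mol around the barrier at M06-2X/def2-TZVP with the class's median added, as in eight of ten or more of these steps.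

For this step the sum is 44.6 kcal/mol and the barrier at ωB97M-V/def2-TZVP 44.0 kcal/mol: 0.6 kcal/mol apart, within the allowance.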